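`COC(=O)[c:5]1c(=O)o[cH:6][cH:8][cH:2]1.C[C:1](Cl)=[CH2:3]`

Which bonds have to be made and broken among C5, C3, C6 and C1 in `COC(=O)[c:5]1c(=O)o[cH:6][cH:8][cH:2]1.C[C:1](Cl)=[CH2:3]>>COC(=O)[C@@:5]12C(=O)O[C@@H:6]([CH:8]=[CH:2]1)[C@:1](C)(Cl)[CH2:3]2`?

The step drawn here, read from left to right, is a Diels-Alder reaction of a 2-pyrone with an alkene.

Two bonds form, C5-C3 and C6-C1, and the drawing shows no bond that breaks outright. C5 and C6 are the two ends of the four-carbon chain C5, C2, C8, C6 in the pyrone. C3 and C1 are the two carbons of the alkene.

What are the two molecules on the left? The pyrone `COC(=O)[c:5]1[cH:2][cH:8][cH:6]oc1=O` is a six-membered ring of five carbons and one oxygen. The ring oxygen joins C6 to a carbonyl carbon, and that carbonyl carbon is bonded to C5. C5 also carries a methyl ester group, while C6 carries a hydrogen. The alkene `[CH2:3]=[C:1](C)Cl` has a chlorine and a methyl group on C1, and C3 is a methylene end.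

What happens to the double bonds? With the pyrone written in alternating bonds, C5-C2 and C8-C6 are double on the left, and each drops to a single bond. C2-C8 rises to a double bond. C3-C1 drops to a single bond.

What stands on the right? The product `COC(=O)[C@:5]12[CH:2]=[CH:8][C@H:6](OC1=O)[C@:1](C)(Cl)[CH2:3]2` is bicyclic, with C5 and C6 as bridgeheads joined by three bridges of two atoms each: C2 and C8; the carbonyl carbon and the ring oxygen; C3 and C1. C5 is bonded to four carbons: the ester carbon, the ring carbonyl carbon, C2 and C3. C1 is bonded to C6, C3, the chlorine and the methyl carbon.

Electronic energies in the gas phase are used throughout; by reaction energy is meant the difference between the separate, relaxed molecules of the two sides; the two levels differ in how the energy is computed, not in the structures: the geometries are those of B3LYP-D3(BJ)/def2-SVP. At B3LYP/def2-SVP this step's reaction energy is -13.2 kcal/mol; at B3LYP-D3(BJ)/def2-SVP it is -24.3 kcal/mol: the reaction energy shifts by -11.1 kcal/mol. Among the 317 steps counted for this class, the median shift is -10.4 kcal/mol, with eight of ten between -12.2 kcal/mol and -8.8 kcal/mol; this step is among those counted and lies inside that span. For a further step of this class, the class's rule gives that step's reaction energy at B3LYP-D3(BJ)/def2-SVP as the one at B3LYP/def2-SVP less 10.4 kcal/mol, usually to within 1.8 kcal/mol (how far that span reaches from its median); what the margin covers is the shift's spread among the counted steps, not the error of either level. Applied to this step, the rule turns -13.2 kcal/mol into -23.6 kcal/mol (less 10.4 kcal/mol), where B3LYP-D3(BJ)/def2-SVP gives -24.3 kcal/mol, 0.7 kcal/mol away, inside the margin.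

How often such an estimate holds was counted on some computed cases of the class; for further cases it may hold less often.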